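As drawn in `CC[C:6]#[N+:9][CH2-:1].C[C:2]#[C:3]c1cccc(Cl)c1>>CC[C:6]1=[N:9][CH2:1][C:2](C)=[C:3]1c1cccc(Cl)c1`, C1 is a methylene end with two hydrogens, C6 bears an ethyl group, C2 bears a methyl group and C3 bears a phenyl ring with chlorine meta to the point of attachment. As drawn, from left to right, this step is a 1,3-dipolar cycloaddition of a nitrile ylide to an alkyne. The ylide `[CH2-:1][N+:9]#[C:6]CC` is a chain of three atoms: C1 carries the formal negative charge, N9 carries the formal positive charge, and a triple bond joins N9 to C6. The alkyne `C[C:2]#[C:3]c1cccc(Cl)c1` contributes C2 and C3, which are joined by a triple bond and carry different groups. The drawing pairs the ends of the two partners in one particular way: the ethyl-bearing carbon C6 meets the aryl-bearing carbon C3, and the methylene carbon C1 meets the methyl-bearing carbon C2. C6-C3 and C1-C2 form, two new carbon-carbon single bonds. The product `CC[C:6]1=[N:9][CH2:1][C:2](C)=[C:3]1c1cccc(Cl)c1` holds a new five-membered ring of four carbons and one nitrogen. In this ring, C3-C2 is a double bond carrying the aryl and methyl groups, C6 is doubly bonded to N9 and bears the ethyl group, C1 is a methylene group bonded to N9 and C2, and every atom is formally neutral. Electronic energies in the gas phase, barriers from the separated molecules; both levels on geometries from B3LYP-D3(BJ)/def2-SVP. Between B3LYP-D3(BJ)/def2-SVP and B3LYP-D3(BJ)/def2-TZVP this step's barrier moves by +1.7 kcal/mol: from 5.6 kcal/mol to 7.3 kcal/mol. Computed alike, 415 steps of its class show a median move of +1.6 kcal/mol; eight of ten moves range from +1.3 kcal/mol to +2.2 kcal/mol: this step lies inside that span. What carries over to a next step computed alike is the barrier at B3LYP-D3(BJ)/def2-SVP plus the class's median, with an allowance of 0.6 kcal/mol, as an estimate of the barrier at B3LYP-D3(BJ)/def2-TZVP: for eight of ten or more of the counted steps the allowance was enough. With no median added, this step's two barriers, 5.6 kcal/mol and 7.3 kcal/mol, are 1.7 kcal/mol apart; once the median is added the distance is 0.1 kcal/mol (the sum: 7.2 kcal/mol): within the allowance. This step is itself among the 415 steps counted.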